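I read the azide as drawn: `Fc1ccc([N:2]=[N+:9]=[N-:1])cc1`. N2 carries the fluorophenyl ring. N9 is the middle nitrogen, with a formal plus charge. N1 is the bare terminal nitrogen, with a formal minus charge. Next I read the alkene: `COC(=O)[CH:6]=[CH2:7]`. C6 carries the ester group. C7 is a plain methylene end. The two carbons differ, and the two outer nitrogens differ. That gives me two ways to join them, and I write both down.

One way: `Fc1ccc([N:2]=[N+:9]=[N-:1])cc1.COC(=O)[CH:6]=[CH2:7]>>COC(=O)[C@H:6]1[N:1]=[N:9][N:2](c2ccc(F)cc2)[CH2:7]1`. Here N2-C7 forms and N1-C6 forms. The ester-bearing carbon ends up bonded to the terminal nitrogen, and I call this the substituted carbon at terminal nitrogen path. The other way: `Fc1ccc([N:2]=[N+:9]=[N-:1])cc1.COC(=O)[CH:6]=[CH2:7]>>COC(=O)[C@@H:6]1[N:2](c2ccc(F)cc2)[N:9]=[N:1][CH2:7]1`. Here N2-C6 forms and N1-C7 forms. The ester-bearing carbon ends up bonded to the nitrogen that carries the ring, and I call this the substituted carbon at substituted nitrogen path. On each path the double bond between C6 and C7 drops to a single bond, and so does that between N2 and N9. Each product is a ring of five atoms.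

What would one expect from these structures? The forecaster reasoned that the filled orbital of the azide would meet the empty orbital of the alkene. It reasoned that the ester group would make the alkene electron-poor. The forecaster mistakenly thought that the largest coefficient of the filled orbital would sit on N1, though in an azide it sits on the substituted nitrogen, here N2. The forecaster thought that the largest coefficient of the empty orbital would sit on C7. It reasoned that N1 should then meet C7 while N2 should close onto C6. The forecaster argued that the ester group beside the aryl-bearing nitrogen would pull the other way. It judged that the supposed orbital match would outweigh that penalty. The forecaster expected that the substituted carbon at substituted nitrogen path would have the lower barrier.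

For the energies, unless something else is named, an energy here is an electronic energy at ωB97M-V/def2-TZVP on geometries from B3LYP-D3(BJ)/def2-SVP in the gas phase and a barrier is counted from the separated molecules. The blind forecast that the substituted carbon at substituted nitrogen path would have the lower barrier does not hold: the barrier in electronic energy above the separated molecules at ωB97M-V/def2-TZVP//B3LYP-D3(BJ)/def2-SVP in the gas phase on the substituted carbon at substituted nitrogen path, 15.3 kcal/mol, and that on the substituted carbon at terminal nitrogen path, 16.1 kcal/mol, are about the same.

Now I follow each path to its saddle point. On both, the reacting atoms form a ring of five atoms, and the carbonyl group on C6 is s-cis. I take the terminal-nitrogen pairing: its transition state has lengths of 2.06 Å for N2-C7 and 2.21 Å for N1-C6 at the transition state of the substituted carbon at terminal nitrogen path. Then I turn to the substituted-nitrogen pairing, whose transition state has lengths of 2.21 Å for N2-C6 and 1.99 Å for N1-C7 at the transition state of the substituted carbon at substituted nitrogen path.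

Now I set the two barriers side by side. The barrier in electronic energy above the separated molecules at ωB97M-V/def2-TZVP//B3LYP-D3(BJ)/def2-SVP in the gas phase of the substituted carbon at terminal nitrogen path and that of the substituted carbon at substituted nitrogen path lie 0.8 kcal/mol apart, which counts as about the same. On the choice of path, the substituted carbon at substituted nitrogen path and the substituted carbon at terminal nitrogen path lie too close to name a winner.

Next I ask what differs at the two saddle points. I need the electron distribution. The bond orders are of Wiberg's kind, in the IAO basis and the charges are IAO charges, at B3LYP-D3(BJ)/def2-SVP. I begin with the nitrogen that carries the ring: the charge on N2 at the transition state of the substituted carbon at substituted nitrogen path, -0.18 e, is more negative than that at the transition state of the substituted carbon at terminal nitrogen path, -0.15 e. The terminal nitrogen comes next: the charge on N1 at the transition state of the substituted carbon at substituted nitrogen path, -0.13 e, and that at the transition state of the substituted carbon at terminal nitrogen path, -0.13 e, are about the same.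

How far along the path do the saddle points stand? The transition state is early in both paths. What about the products? The reaction energy in electronic energy between the separate, relaxed molecules of the two sides at ωB97M-V/def2-TZVP//B3LYP-D3(BJ)/def2-SVP in the gas phase on the substituted carbon at substituted nitrogen path, -28.5 kcal/mol, and that on the substituted carbon at terminal nitrogen path, -28.2 kcal/mol, are about the same. One more comparison remains, at the level of the geometries: the barrier in electronic energy above the separated molecules at B3LYP-D3(BJ)/def2-SVP in the gas phase on the substituted carbon at substituted nitrogen path, 8.9 kcal/mol, is lower than that on the substituted carbon at terminal nitrogen path, 10.7 kcal/mol.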